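`COC(=O)[C@@H]1[C@@H](OC)[C@:8]2(C)[N:2]=[CH:3][C@H:4]1[N:9]=[N:7]2`

The bonds to settle are C8-N7 and N9-C4 in `COC(=O)[C@@H]1[C@@H](OC)[C@:8]2(C)[N:2]=[CH:3][C@H:4]1[N:9]=[N:7]2>>COC(=O)[C@@H]1[C@@H](OC)[C:8](C)=[N:2][CH:3]=[CH:4]1.[N:9]#[N:7]`: both break, and no bond is made between atoms that were apart.

The step drawn here, read from left to right, is a retro-Diels-Alder loss of dinitrogen from the bicyclic adduct of an azine and an alkene.

The starting material, `COC(=O)[C@@H]1[C@@H](OC)[C@:8]2(C)[N:2]=[CH:3][C@H:4]1[N:9]=[N:7]2`, is bicyclic, with C8 and C4 as its two bridgeheads. Three bridges of two atoms each run between them. One is N7 and N9, joined by a double bond, with N7 on C8 and N9 on C4. Another is N2 and C3, also joined by a double bond, with N2 on C8 and C3 on C4. The third is a pair of saturated carbons, each with one hydrogen: the carbon next to C8 bears a methoxy group, and the carbon next to C4 bears a methyl ester group.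

Now the reacting atoms themselves. C8 has no hydrogen: its four neighbours are a methyl group, N2, N7 and the methoxy-bearing carbon. C4 has one hydrogen, and its other neighbours are C3, N9 and the ester-bearing carbon. C3 also has one hydrogen. N7 and N9 carry no groups at all. The methoxy group and the ester group stand on no reacting atom; each sits one atom away from a bridgehead, the methoxy group beside C8 and the ester group beside C4.

Breaking C8-N7 and N9-C4 frees N7 and N9 as dinitrogen, `[N:9]#[N:7]`, and N7-N9 goes from the drawn double bond to a triple bond. The other product is `COC(=O)[C@H]1[CH:4]=[CH:3][N:2]=[C:8](C)[C@@H]1OC`, a six-membered ring with one nitrogen, N2. Its ring runs from C8 through N2, C3 and C4, then on through the ester-bearing carbon and the methoxy-bearing carbon back to C8. The double bonds inside this ring are not where they were in the reactant. C3-N2 drops to a single bond. C8-N2 rises to a double bond, and C4-C3 rises to a double bond. C8 keeps its methyl group and C4 keeps its hydrogen. Both are drawn as stereocentres in the reactant and as doubly bonded carbons in the product. The two saturated carbons keep their methoxy and ester groups and stay stereocentres as drawn.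

Counted from the minimum at the reactant end of the path, the energies are electronic, at B3LYP-D3(BJ)/def2-SVP in the gas phase; how far a bond has come is measured by the share made of its change in Wiberg bond order from end to end of the path. 6.4 kcal/mol is the barrier, -33.9 kcal/mol the reaction energy. At the saddle point C8-N7 measures 1.79 Å (bond order 0.59) and N9-C4 measures 1.83 Å (bond order 0.58). At the saddle point the two breaking bonds have come 37% of their way on the mean; its class, 376 steps computed alike, has a median of 39%, with eight of ten from 36% to 42%: this step lies at the lower edge of that span, within a point of its end. Cut in two at their median reaction energy, -35.3 kcal/mol, these steps stand so: the more downhill half has its saddle points at a median of 38%, the other half at 39%: within a point of each other: in this class the two halves do not part; this step is of the less downhill half. Its class beside two others computed alike, in the order of their median reaction energies; each gives that median and the median of how far the bonds have come at the saddle points: this step's own class, 376 steps: -35.3 kcal/mol, 39%; 66 steps of the kind a 1,3-dipolar cycloaddition of a nitrile sulfide to a carbonyl group: -23.5 kcal/mol, 32%; 72 steps of the kind a [3,3]-sigmatropic shift of an allylic azide (Winstein rearrangement): +3.5 kcal/mol, 52%. In this step's class the bonds have come within 3 points of the class's median in eight of ten or more of the steps: so much to allow for on a next step of the class. At the more reliable ωB97M-V/def2-TZVP the median reaction energy for the 1,3-dipolar cycloaddition of a nitrile sulfide to a carbonyl group would be about -36 kcal/mol in place of -23.5 kcal/mol.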